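Read `CC/[CH:9]=[CH:2]\[O:1][CH2:5][CH:3]=[CH2:4]` from the oxygen outward. O1 carries an allyl group on one side, through the methylene C5, then C3 and the terminal C4. On the other side it carries an enol ether double bond, C2 and C9, with an ethyl group on C9 and cis geometry as drawn. The product `CC[C@@H:9]([CH2:4][CH:3]=[CH2:5])[CH:2]=[O:1]` is an aldehyde. In it C9 holds the ethyl group, the formyl carbon C2 and the allyl chain, now attached through C4, and C9 has become a stereocentre.

The bookkeeping can be done from the drawings. C9-C4 forms and O1-C5 breaks. C2-O1 rises to a double bond, and so does C5-C3. C9-C2 drops to a single bond, and C3-C4 does likewise. At the saddle point the reacting atoms form a ring of six atoms, in a boat shape. The saddle point and the minima on both sides of it were optimised at B3LYP-D3(BJ)/def2-SVP, and every other level is a single point on those geometries.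

How high is the barrier for this rearrangement, and how does the number depend on the level that is quoted with it? A convention comes before any energy: unless something else is named, an energy here is an electronic energy at B3LYP-D3(BJ)/def2-SVP in the gas phase, and a barrier is counted from the reactant at its lowest located minimum.

For the climb to the boat saddle point, on the geometries optimised at B3LYP-D3(BJ)/def2-SVP, the saddle point's and those of the minima on both sides, the barrier in electronic energy above the reactant at its lowest located minimum in the gas phase comes to 30.1 kcal/mol at B3LYP-D3(BJ)/def2-SVP, 34.1 kcal/mol at B3LYP/def2-SVP and 37.1 kcal/mol at M06-2X/def2-TZVP.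

What does the reaction give back once the aldehyde is made? The geometry's own level yields a reaction energy of -18.2 kcal/mol in electronic energy between the separate, relaxed molecules of the two sides at B3LYP-D3(BJ)/def2-SVP in the gas phase. With the dispersion term left out there is a reaction energy of -15.2 kcal/mol in electronic energy between the separate, relaxed molecules of the two sides at B3LYP/def2-SVP//B3LYP-D3(BJ)/def2-SVP in the gas phase. The third level returns a reaction energy of -16.9 kcal/mol in electronic energy between the separate, relaxed molecules of the two sides at M06-2X/def2-TZVP//B3LYP-D3(BJ)/def2-SVP in the gas phase.

Now the shifts in the barrier. At B3LYP-D3(BJ)/def2-SVP, in electronic energy, the D3(BJ) dispersion term lowers the barrier, counted from the reactant at its lowest located minimum, by 4.1 kcal/mol. Set against B3LYP-D3(BJ)/def2-SVP, M06-2X/def2-TZVP//B3LYP-D3(BJ)/def2-SVP raises the barrier, counted from the reactant at its lowest located minimum, by 7.1 kcal/mol, both in electronic energy in the gas phase.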